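Bonds to make and break in `C=[C:6](NN)[O:5][CH2:4][NH:3]C>>[O:5]=[CH2:4].C=[C:6](NN)[NH:3]C`: N3-C6 forms, C6-O5 breaks and C4-N3 breaks. In this step, as in every member of its class, a carbon-nitrogen bond forms, a carbon-nitrogen bond breaks, a carbon-oxygen bond breaks and a carbon-oxygen single bond becomes a double bond; the members are steps that start from one molecule, all from two public data sets and recomputed here. In the steps of one class the same bonds change and the same ones share an atom; the members have at most 10 non-hydrogen atoms. The starting molecule, `C=[C:6](NN)[O:5][CH2:4][NH:3]C`, is an open chain with no ring as drawn. Its reacting atoms run in the order C6, O5, C4, N3 along that chain. C6 is an alkene carbon: it carries a double bond to a terminal methylene group, a hydrazinyl group through its nitrogen, and O5. O5 is an ether oxygen bridging C6 and C4. C4 is a methylene carbon with two hydrogens, bonded to both O5 and N3. N3 is a secondary amine nitrogen with a hydrogen and a methyl group besides C4. At the saddle point C6, O5, C4 and N3 form a ring of four atoms. The products are two molecules. In formaldehyde, `[CH2:4]=[O:5]`, C4-O5 rises to a double bond, C4 bears two hydrogens and O5 bears C4 alone. In `C=[C:6]([NH:3]C)NN`, the new N3-C6 bond puts the methylamino group on C6, beside the methylene and hydrazinyl groups, and N3 bears C6, its hydrogen and the methyl group. One level throughout, B3LYP-D3(BJ)/def2-SVP, gas phase, geometries and harmonic frequencies included; in this class one molecule passes through the saddle point; each barrier is taken from the minimum at the reactant end of the path. Zero-point energy is what a molecule's vibrations keep at absolute zero; a barrier takes in its change from starting point to saddle point. With zero-point energy the barrier of this step reads 56.5 kcal/mol, in electronic energy 58.3 kcal/mol: they differ by the correction, -1.8 kcal/mol. 123 steps counted for the class: a median correction of -1.9 kcal/mol, four in five between -2.9 kcal/mol and -1.2 kcal/mol; this step's correction lies inside that range. The rule to carry over: electronic barrier less 1.9 kcal/mol gives the barrier with zero-point energy, within 1.0 kcal/mol for at least four in five counted steps. Tried on this step: 58.3 kcal/mol with 1.9 kcal/mol taken off comes to 56.4 kcal/mol; the calculation gives 56.5 kcal/mol: 0.1 kcal/mol off, inside the margin.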